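In the step `COC(=O)[N-:2][N+:5](C)=[CH2:3].CN(C)C(=O)[C:8]#[CH:1]>>COC(=O)[N:2]1[N:5](C)[CH2:3][C:8](C(=O)N(C)C)=[CH:1]1`, which bonds have to be made, which lose order, and what does each molecule bring to them?

C3-C8 and N2-C1 have to be made, while C3-N5 drops to a single bond and C8-C1 drops from a triple to a double bond.

The step drawn here, read from left to right, is a 1,3-dipolar cycloaddition of an azomethine imine to an alkyne.

The azomethine imine `[CH2:3]=[N+:5](C)[N-:2]C(=O)OC` is neutral overall and has formal charges on its two neighbouring nitrogens: N5 carries the plus charge and a methyl group, and N2 carries the minus charge and a methoxycarbonyl group. Its carbon end, C3, is a methylene group, held to N5 by the double bond. The alkyne `[CH:1]#[C:8]C(=O)N(C)C` is terminal: C1 carries a hydrogen, and C8 carries the dimethylamide group through that group's carbonyl carbon.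

The new bond C3-C8 joins the methylene carbon to the alkyne carbon that bears the amide. The new bond N2-C1 joins the nitrogen with the minus charge to the alkyne carbon that bears the hydrogen.

The two molecules of the left side become the one molecule `COC(=O)[N:2]1[CH:1]=[C:8](C(=O)N(C)C)[CH2:3][N:5]1C` on the right, and every atom of both is found in it. This product has a five-membered ring in which the two nitrogens stand side by side. Reading round the ring from N2, the atoms are N5, C3, C8 and C1, and C1 closes back onto N2. The formal charges on N2 and N5 are gone on the product side, and the ring's one double bond lies between C8 and C1.

The class is one in which two molecules become one; a single level serves throughout, B3LYP-D3(BJ)/def2-SVP in the gas phase, for geometries and harmonic frequencies too; a reaction energy here is the product side's energy less the reactant side's, taken between the separate, relaxed molecules of the two sides; 298.15 K, every species an ideal gas at 1 atm.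

This step has an electronic reaction energy of -67.9 kcal/mol; in free energy it stands at -49.9 kcal/mol: a correction of +18.0 kcal/mol.

+14.4 kcal/mol is the entropy term by itself: two freely moving molecules have become one, which trades translation and rotation for vibration; zero-point energy and thermal enthalpy make up the other +3.6 kcal/mol of the correction.

Across all classes, over 22,021 computed steps in which two molecules become one (none larger than 28 non-hydrogen atoms), the middle one of the corrections is +18.1 kcal/mol; four in five stay between +16.1 kcal/mol and +19.7 kcal/mol; where no class is known, add 18.1 kcal/mol to the electronic reaction energy and keep a margin of 2.0 kcal/mol. The margin is too narrow for some kinds of joining, though, whose correction is only about 15 kcal/mol.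

The 137 steps counted for this class have their median correction at +18.1 kcal/mol, and four in five of the corrections lie between +16.6 kcal/mol and +19.4 kcal/mol; this step lies inside that range.

The reaction energy in free energy of a further step of this class is estimated by its electronic reaction energy plus 18.1 kcal/mol, the margin being 1.5 kcal/mol, that range's farthest reach from its median; it is the correction's spread that the margin measures: how accurate the reaction energy is at this level is another matter.

The coarser rule, worked on this step, gives -49.8 kcal/mol where the calculation has -49.9 kcal/mol: 0.1 kcal/mol apart, inside the coarser rule's margin of 2.0 kcal/mol.

By the class's rule the estimate is -67.9 kcal/mol plus 18.1 kcal/mol, or -49.8 kcal/mol: a gap of 0.1 kcal/mol to the computed -49.9 kcal/mol, inside that rule's margin of 1.5 kcal/mol; the two estimates are equally close.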